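`FC(F)[CH2:3][OH:8].C/[CH:4]=[N:1]/C>>FC(F)[CH:3]=[O:8].C[CH2:4][NH:1]C`

`C1CC1[CH2:3][OH:8].C/[CH:4]=[N:1]/C>>C1CC1[CH:3]=[O:8].C[CH2:4][NH:1]C`

Each of the two reactions drawn here, read from left to right, is an uncatalysed transfer of two hydrogens from an alcohol to an imine.

The single change between the two structures is the group on C3: a difluoromethyl group in the difluoromethyl member, and in the cyclopropyl member a cyclopropyl group, a three-membered carbon ring joined through one ring carbon. This group sits directly on C3, an atom that loses a bond. In each member the alcohol is primary: C3 carries O8, which bears H8, and two hydrogens, one of them H3. The partner in both is the same imine, in which C4, bearing a methyl group, is double-bonded to N1, which bears a methyl group as well. In both members H3-C4 and H8-N1 form, and H3-C3 and O8-H8 break. C3-O8 rises to a double bond, and C4-N1 drops to a single bond. The products are an aldehyde, difluoroacetaldehyde in the difluoromethyl member and cyclopropanecarbaldehyde in the cyclopropyl member, and one shared secondary amine, ethylmethylamine.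

For either member a barrier is the height above the separated molecules; one set of geometries, from B3LYP-D3(BJ)/def2-SVP, serves both levels; all barriers here are electronic energies in the gas phase; a gap is called only where it is larger than 1.0 kcal/mol.

The difluoromethyl member's barrier stands at 17.1 kcal/mol and the cyclopropyl member's at 19.5 kcal/mol at B3LYP-D3(BJ)/def2-SVP, a gap of 2.4 kcal/mol with the difluoromethyl member as the lower.

The difluoromethyl member comes to a barrier of 28.2 kcal/mol at ωB97M-V/def2-TZVP, the cyclopropyl member to one of 29.6 kcal/mol; the difluoromethyl member's is the lower by 1.4 kcal/mol.

Set against B3LYP-D3(BJ)/def2-SVP, ωB97M-V/def2-TZVP moves the difluoromethyl member's barrier by +11.1 kcal/mol and the cyclopropyl member's by +10.1 kcal/mol; the gap between the two, counted as the cyclopropyl member's barrier less the difluoromethyl member's, changes from +2.4 kcal/mol to +1.4 kcal/mol, by 1.0 kcal/mol.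

Across 166 counted pairs of 154 reactions in this class, by size, the median move is 10.8 kcal/mol for a barrier and 0.4 kcal/mol for a gap, and eight gaps of ten move by 0.7 kcal/mol or less; among the 95 pairs with a called gap at B3LYP-D3(BJ)/def2-SVP the order is the same at ωB97M-V/def2-TZVP for 77, the other way round for none and too close to call for 18; this pair is among those counted.

Where a further pair of the class comes in, carry the gap over from B3LYP-D3(BJ)/def2-SVP to ωB97M-V/def2-TZVP unchanged and allow 0.7 kcal/mol, which covers eight cases of ten; a single barrier is another matter: its median move, 10.8 kcal/mol, is at least twice the gap's, 0.4 kcal/mol; none of these numbers says how accurate either level is.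

Worked on this pair: a move of 1.0 kcal/mol, beyond the 0.7 kcal/mol that eight of ten keep; the pair's order holds: the difluoromethyl member has the lower barrier at B3LYP-D3(BJ)/def2-SVP and at ωB97M-V/def2-TZVP.

How often such an estimate holds was counted on some computed cases of the class; for further cases it may hold less often.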